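How far do the barrier and the reaction energy of the step below differ from level to level of theory, with the structures kept as a single level optimised them?

On the left of `N#Cc1cccc([C:6]#[CH:5])c1.C1CO[BH:9]O1>>N#Cc1cccc(/[CH:6]=[CH:5]/[B:9]2OCCO2)c1`, C6 carries a benzene ring with a cyano group meta to it, and C5 is the end carbon of the alkyne, with one hydrogen of its own. The partner molecule is a five-membered ring of one boron, two oxygens and two carbons. B9 is bonded to both oxygens of that ring and to H9. The drawn product has B9 on C5 and the former H9 on C6, the carbon that keeps the benzene ring. C5-B9 forms, C6-H9 forms and B9-H9 breaks, while C5-C6 is drawn triple on the left and double on the right. As drawn, from left to right, this step is a hydroboration of an alkyne by a free monomeric borane, boron and hydrogen adding to one side over four centres.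

The saddle point and the minima on both sides were optimised at B3LYP-D3(BJ)/def2-SVP, and every other level is a single point on those geometries. What does going from that level to each of the others do to the barrier? How high is each barrier then, and what reaction energy belongs to each level? Here the level is B3LYP-D3(BJ)/def2-SVP in the gas phase, energies are told in electronic energy and a barrier is measured from the separated molecules, save where something else is named.

Two of the other levels share one basis set. For the first of these, from B3LYP-D3(BJ)/def2-SVP to B3LYP/6-31G(d)//B3LYP-D3(BJ)/def2-SVP the barrier, counted from the separated molecules, rises by 7.6 kcal/mol; both barriers are in electronic energy in the gas phase. For the second, from B3LYP-D3(BJ)/def2-SVP to B3LYP-D3(BJ)/6-31G(d)//B3LYP-D3(BJ)/def2-SVP the barrier, counted from the separated molecules, rises by 2.3 kcal/mol; both barriers are in electronic energy in the gas phase. Then comes a different functional on the basis set of the geometry's own level. With that level, from B3LYP-D3(BJ)/def2-SVP to PBE0-D3(BJ)/def2-SVP//B3LYP-D3(BJ)/def2-SVP the barrier, counted from the separated molecules, falls by 6.5 kcal/mol; both barriers are in electronic energy in the gas phase. The remaining two levels share one functional and carry two basis sets. With the first of them, from B3LYP-D3(BJ)/def2-SVP to ωB97X-D/6-311+G(d,p)//B3LYP-D3(BJ)/def2-SVP the barrier, counted from the separated molecules, rises by 2.5 kcal/mol; both barriers are in electronic energy in the gas phase. With the second, from B3LYP-D3(BJ)/def2-SVP to ωB97X-D/def2-TZVP//B3LYP-D3(BJ)/def2-SVP the barrier, counted from the separated molecules, rises by 2.8 kcal/mol; both barriers are in electronic energy in the gas phase.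

How high are the barriers themselves, taken in the same order of levels? Keeping the structures of the saddle point and of the minima on both sides as B3LYP-D3(BJ)/def2-SVP gave them, the barrier in electronic energy above the separated molecules in the gas phase is 33.5 kcal/mol at B3LYP-D3(BJ)/def2-SVP, 41.1 kcal/mol at B3LYP/6-31G(d), 35.8 kcal/mol at B3LYP-D3(BJ)/6-31G(d), 27.0 kcal/mol at PBE0-D3(BJ)/def2-SVP, 36.0 kcal/mol at ωB97X-D/6-311+G(d,p) and 36.3 kcal/mol at ωB97X-D/def2-TZVP.

Now the reaction energies, which set the drawn product against the alkyne and the borane. For the geometry's own level, the calculation gives a -54.7 kcal/mol reaction energy at B3LYP-D3(BJ)/def2-SVP in the gas phase, in electronic energy, between the separate, relaxed molecules of the two sides. Next in the order stand a -50.1 kcal/mol reaction energy at B3LYP/6-31G(d)//B3LYP-D3(BJ)/def2-SVP in the gas phase, in electronic energy, between the separate, relaxed molecules of the two sides and a -54.2 kcal/mol reaction energy at B3LYP-D3(BJ)/6-31G(d)//B3LYP-D3(BJ)/def2-SVP in the gas phase, in electronic energy, between the separate, relaxed molecules of the two sides. Then comes a -59.3 kcal/mol reaction energy at PBE0-D3(BJ)/def2-SVP//B3LYP-D3(BJ)/def2-SVP in the gas phase, in electronic energy, between the separate, relaxed molecules of the two sides. The order closes with a -52.6 kcal/mol reaction energy at ωB97X-D/6-311+G(d,p)//B3LYP-D3(BJ)/def2-SVP in the gas phase, in electronic energy, between the separate, relaxed molecules of the two sides and a -51.8 kcal/mol reaction energy at ωB97X-D/def2-TZVP//B3LYP-D3(BJ)/def2-SVP in the gas phase, in electronic energy, between the separate, relaxed molecules of the two sides.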